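`[CH:5]#[N+:6][NH-:4].COC(=O)c1ccc([C:1]#[CH:8])cc1`

What is the barrier of the step below, given that one saddle point can be quoted as several different numbers?

The ring of atoms in which the bonds change holds five atoms, C5, N6, N4, C1 and C8, and they come from the two molecules of this reaction: `[CH:5]#[N+:6][NH-:4].COC(=O)c1ccc([C:1]#[CH:8])cc1>>COC(=O)c1ccc(-[c:1]2[nH:4][n:6][cH:5][cH:8]2)cc1`. The step drawn here, read from left to right, is a 1,3-dipolar cycloaddition of a nitrile imine to an alkyne.

The first molecule supplies the chain C5, N6, N4, with a formal positive charge on N6 and a formal negative charge on N4. The second supplies the alkyne carbons C1 and C8. C1 carries the benzene ring that bears the ester group, and C8 carries a hydrogen. Two bonds form: C5-C8 and N4-C1. The triple bonds drawn for C5-N6 and C8-C1 end up inside the new five-membered ring, where N4 still carries its hydrogen.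

How high does the saddle point stand on the way to that ring? And how far does the figure move from one kind of energy to the next?

As the convention for what comes, unless something else is named, barriers are counted from the separated molecules and given in electronic energy, in the gas phase, at ωB97M-V/def2-TZVP//B3LYP-D3(BJ)/def2-SVP. The calculation places the step at an 8.4 kcal/mol barrier above the separated molecules, in electronic energy at ωB97M-V/def2-TZVP//B3LYP-D3(BJ)/def2-SVP in the gas phase.

Zero-point energy comes first, and the step then has a 9.2 kcal/mol barrier above the separated molecules, in electronic energy with zero-point energy at ωB97M-V/def2-TZVP//B3LYP-D3(BJ)/def2-SVP in the gas phase. The barrier, counted from the separated molecules, moves by 0.8 kcal/mol when electronic energy with zero-point energy takes the place of electronic energy at B3LYP-D3(BJ)/def2-SVP in the gas phase: the two values count as about the same.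

Enthalpy is the next kind of energy, with an 8.9 kcal/mol barrier above the separated molecules, in enthalpy at ωB97M-V/def2-TZVP//B3LYP-D3(BJ)/def2-SVP in the gas phase. The barrier, counted from the separated molecules, moves by 0.5 kcal/mol when enthalpy takes the place of electronic energy at B3LYP-D3(BJ)/def2-SVP in the gas phase: the two values count as about the same.

Free energy is the next stop, and here the step has a 19.9 kcal/mol barrier above the separated molecules, in free energy (harmonic, 1 atm) at ωB97M-V/def2-TZVP//B3LYP-D3(BJ)/def2-SVP in the gas phase. The barrier, counted from the separated molecules, rises by 11.5 kcal/mol when free energy (harmonic, 1 atm) takes the place of electronic energy at B3LYP-D3(BJ)/def2-SVP in the gas phase.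

The vibrations can also be treated differently. The treatment of low modes after Grimme places the entropy of each vibration between that of a harmonic oscillator and that of a free rotor, the softer the vibration the closer to the rotor, while zero-point energy and enthalpy stay harmonic. In this treatment the step has a 20.9 kcal/mol barrier above the separated molecules, in free energy (low modes after Grimme, 1 atm) at ωB97M-V/def2-TZVP//B3LYP-D3(BJ)/def2-SVP in the gas phase. The barrier, counted from the separated molecules, rises by 12.5 kcal/mol when free energy (low modes after Grimme, 1 atm) takes the place of electronic energy at B3LYP-D3(BJ)/def2-SVP in the gas phase.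

The standard state remains. Its change gives an 18.0 kcal/mol barrier above the separated molecules, in free energy (harmonic, 1 M) at ωB97M-V/def2-TZVP//B3LYP-D3(BJ)/def2-SVP in the gas phase. With the low modes after Grimme, the same change gives a 19.0 kcal/mol barrier above the separated molecules, in free energy (low modes after Grimme, 1 M) at ωB97M-V/def2-TZVP//B3LYP-D3(BJ)/def2-SVP in the gas phase.

Where does the step lead? The path has a -104.7 kcal/mol reaction energy between the minima at the two ends of the path, in electronic energy at B3LYP-D3(BJ)/def2-SVP in the gas phase. The calculation also gives a -107.4 kcal/mol reaction energy between the minima at the two ends of the path, in electronic energy at ωB97M-V/def2-TZVP//B3LYP-D3(BJ)/def2-SVP in the gas phase.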